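How high is the barrier of the step `CC[C:4](CC)=[N+:8]([O-])[O-].[CH2:9]=[O:5]>>CC[C:4](CC)([N+:8](=O)[O-])[CH2:9][O-:5]`, how long is the new carbon-carbon bond at its transition state, and where on the path does that transition state stand?

The forecaster could see the structures, the bonds that change, the level and the medium, but it could see no number of the calculation. The step drawn here, read from left to right, is an addition of a nitronate to an aldehyde, the carbon-carbon step of the Henry reaction. Partner A is `CC[C:4](CC)=[N+:8]([O-])[O-]`, which bears C4 and N8, and partner B is `[CH2:9]=[O:5]`, which bears O5 and C9. C4 carries two ethyl groups and is double-bonded to N8, which bears two oxygens with a negative formal charge each and has a positive formal charge of its own. C9 is double-bonded to O5. In the drawn product C4-C9 forms, C4-N8 and C9-O5 each drop to a single bond, and the bond from N8 to one of its oxygens rises to a double bond. The negative charge then sits on O5, and the nitro group stays on C4.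

The forecaster reasoned that C4 would have to pyramidalize and give up part of its delocalized charge as it attacked C9. It argued that charge would pass from a well-stabilized nitronate to a less stabilized alkoxide, so the step should be only modestly downhill. The two ethyl groups were expected to raise the barrier somewhat as C4 turned from planar to tetrahedral. The forecaster expected the attack itself to be easy, since partner B has nothing to shield C9 and a strongly polarized carbonyl. From these points the forecaster inferred a value for the barrier above the separated partners. For the geometry, the forecaster assumed that the new bond would still be long at the transition state, and it arrived at a value for that length as well. A reactive carbonyl and a downhill step should place the transition state before the midpoint of the path. C4 would then be only partly pyramidalized and the carbonyl only slightly stretched. The forecaster concluded that the transition state would be early.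

Now the answer. The calculation locates a transition state for this step with a single imaginary frequency of 303i cm-1. What follows is enthalpy at ωB97M-V/def2-TZVP on geometries from B3LYP-D3(BJ)/ma-def2-SVP (with p functions on hydrogen) in a conductor-like polarizable continuum model of dimethyl sulfoxide wherever nothing else is named, with each barrier counted from the separated molecules; the geometries were optimised in that medium too. For the step as a whole, the two sides differ by a reaction energy of -8.4 kcal/mol in enthalpy between the separate, relaxed molecules of the two sides at ωB97M-V/def2-TZVP//B3LYP-D3(BJ)/ma-def2-SVP (with p functions on hydrogen) in a conductor-like polarizable continuum model of dimethyl sulfoxide. The height of the saddle point is the next matter. One climb comes out as a barrier of 2.3 kcal/mol in enthalpy above the complex of the two partners at ωB97M-V/def2-TZVP//B3LYP-D3(BJ)/ma-def2-SVP (with p functions on hydrogen) in a conductor-like polarizable continuum model of dimethyl sulfoxide. The calculation then arrives at a barrier of -0.4 kcal/mol in enthalpy above the separated molecules at ωB97M-V/def2-TZVP//B3LYP-D3(BJ)/ma-def2-SVP (with p functions on hydrogen) in a conductor-like polarizable continuum model of dimethyl sulfoxide. The blind forecast of 9.0 kcal/mol for the barrier in enthalpy above the separated molecules at ωB97M-V/def2-TZVP//B3LYP-D3(BJ)/ma-def2-SVP (with p functions on hydrogen) in a conductor-like polarizable continuum model of dimethyl sulfoxide came out 9.4 kcal/mol too high. The separated molecules first bind to a complex that lies 2.7 kcal/mol below them; the saddle point lies above that complex and below the separated molecules: hence the minus sign.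

The second part of the question concerns the new bond. The optimised transition state has a C4-C9 distance of 2.01 Å at the transition state. The forecast of 2.10 Å for C4-C9 came out 0.09 Å too long, which counts as a hit. The path then ends with a C4-C9 distance of 1.64 Å at the product end of the path.

What the partners pay to reach this geometry comes next. The electronic distortion energy of partner B at B3LYP-D3(BJ)/ma-def2-SVP (with p functions on hydrogen) in a conductor-like polarizable continuum model of dimethyl sulfoxide, 10.3 kcal/mol, is larger than that of partner A, 8.6 kcal/mol. Opposite these costs stands an electronic interaction energy of -22.8 kcal/mol between the two distorted partners at the transition state at B3LYP-D3(BJ)/ma-def2-SVP (with p functions on hydrogen) in a conductor-like polarizable continuum model of dimethyl sulfoxide.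

The third part of the question concerns the place of the saddle point on the path. Charges are IAO charges and bond orders are Wiberg bond orders in the IAO basis, at B3LYP-D3(BJ)/ma-def2-SVP (with p functions on hydrogen). On the attacking carbon the calculation assigns -0.01 e on C4 at the reactant end of the path, then 0.01 e on C4 at the transition state. On its partner carbon it assigns 0.14 e on C9 at the reactant end of the path, then 0.08 e on C9 at the transition state. The optimised structure has C4-C9 with a bond order of 0.46, C4-N8 with a bond order of 1.15 and C9-O5 with a bond order of 1.49. C4-C9 stands at 51% of its change in bond order. Concerning the position on the path, the blind forecast that the transition state would be early does not hold: the transition state is central.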